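The chloro member is `O=[C:8]1[O:4][C@@H:11]2[CH:6]=[CH:2][C@@:7]1(Cl)[C:1](Br)=[CH:3]2>>O=[C:8]=[O:4].Cl[c:7]1[cH:2][cH:6][cH:11][cH:3][c:1]1Br`, and the trimethylsilyl member is `C[Si](C)(C)[C@:7]12[CH:2]=[CH:6][C@H:11]([O:4][C:8]1=O)[CH:3]=[C:1]2Br>>C[Si](C)(C)[c:7]1[cH:2][cH:6][cH:11][cH:3][c:1]1Br.O=[C:8]=[O:4]`. The pair shown is made of two reactions of a single class: from left to right as drawn, a retro-Diels-Alder loss of carbon dioxide from the bicyclic adduct of a 2-pyrone and an alkyne each time.

The chloro member carries a chlorine atom on C7 where the trimethylsilyl member carries a trimethylsilyl group, and this is the one difference between them. The left-hand side of each reaction is a single bicyclic molecule with C7 and C11 as its bridgeheads. Three bridges join these two atoms: the alkene carbons C2 and C6, the alkene carbons C1 and C3, and the pair C8 and O4, in which C8 is a carbonyl carbon. The right-hand side of each reaction holds two molecules: carbon dioxide, which contains C8 and O4, and a benzene ring made of C7, C2, C6, C11, C3 and C1. Two bonds break, C7-C8 and C11-O4, and neither stands on the right-hand side. O4-C8 rises to a double bond. C7-C2, C7-C1, C6-C11 and C11-C3 gain double-bond character as bonds of the benzene ring, and the drawn double bonds C2-C6 and C1-C3 become ring bonds of that ring. On the left-hand side, the changed group sits directly on C7, an atom whose bond to C8 breaks. On the right-hand side, it sits on the same atom, now a ring carbon next to C1.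

Neither kind of energy has structures of its own: structures and harmonic frequencies are those of B3LYP-D3(BJ)/def2-SVP; a difference of 1.0 kcal/mol or less is too close to call; above that, the lower reaction energy is the more negative or less positive one; a reaction energy is, for both members, the difference between the separate, relaxed molecules of the two sides, left-hand side subtracted from right-hand side; what is compared throughout is the reaction energy at B3LYP-D3(BJ)/def2-SVP in the gas phase; a molecule's zero-point-corrected energy takes in, beside the electronic energy, the energy that its harmonic vibrations keep at absolute zero. The chloro member has a reaction energy of -53.3 kcal/mol in electronic energy, the trimethylsilyl member one of -48.8 kcal/mol; the chloro member's reaction energy is the lower of the two, by 4.5 kcal/mol. For the reaction energy in the zero-point-corrected energy the calculation returns -55.0 kcal/mol for the chloro member and -50.5 kcal/mol for the trimethylsilyl member; the chloro member's reaction energy is the lower of the two, by 4.5 kcal/mol. Subtracting the chloro member's reaction energy from the trimethylsilyl member's gives the energy of a formal exchange: the trimethylsilyl member's reaction forwards, the chloro member's backwards. The chloro member's reaction energy shifts by -1.7 kcal/mol between electronic energy and the zero-point-corrected energy; the trimethylsilyl member's shifts by -1.7 kcal/mol; the difference is +4.5 kcal/mol both times: unchanged to the tenth. The count for this class covers 326 pairs built from 245 reactions: this change of the kind of energy shifts a reaction energy by 1.8 kcal/mol and the difference within a pair by 0.1 kcal/mol, median sizes; in eight pairs out of ten the difference changes by at most 0.2 kcal/mol; ranking is possible in electronic energy for 247 pairs: in the zero-point-corrected energy the ranking comes out the same in 240, opposite in none, too close to call in 7; this pair is part of that count. In the case of one more pair from this class, estimate the difference in the zero-point-corrected energy by the one in electronic energy; eight times out of ten the two lie within 0.2 kcal/mol; the lower member stays the lower in 240 of 247 pairs that can be ranked; single reaction energies are shifted at least twice as much, 1.8 kcal/mol against 0.1 kcal/mol in the median; the 0.2 kcal/mol reflects how the differences scatter, not how accurate the harmonic treatment is. The rule holds exactly here: the difference is the same to the tenth at both settings; in electronic energy as in the zero-point-corrected energy, the lower reaction energy belongs to the chloro member.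

How often such an estimate holds was counted on some computed cases of the class; for further cases it may hold less often.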